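`N#CCC[C@:3]1([Cl:4])[N:2]=[N:9]1`

Right, I start from what is drawn. C3 carries the chlorine Cl4 and a chain of two methylene groups that ends in a cyano group. C3 also sits in a three-membered ring with N2 and N9, and those two nitrogens are joined by a double bond. I write the whole step down: `N#CCC[C@:3]1([Cl:4])[N:2]=[N:9]1>>N#CCC[C:3][Cl:4].[N:2]#[N:9]`. Two bonds break, C3-N2 and C3-N9. N2-N9 is drawn double in the ring and triple in the departing molecule. On the right, C3 still holds Cl4 and the chain.

As drawn, from left to right, this step is a loss of dinitrogen from a diazirine to a carbene.

Now my questions. How high is the barrier? Which number do I mean when I say "the barrier"? What happens to it as I change the kind of energy? Where does the count begin? And where does the step end up?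

I fix the convention now. Unless something else is named, an energy here is an electronic energy at ωB97M-V/def2-TZVP on geometries from B3LYP-D3(BJ)/def2-SVP in the gas phase, and a barrier is counted from the reactant at its lowest located minimum.

I begin with the bare electronic term, and the calculation finds a barrier in electronic energy above the reactant at its lowest located minimum at ωB97M-V/def2-TZVP//B3LYP-D3(BJ)/def2-SVP in the gas phase that comes to 34.1 kcal/mol.

The ladder of energies starts here. Zero-point energy is the vibrational energy that a molecule keeps even in its lowest state. Including it, I have a barrier in electronic energy with zero-point energy above the reactant at its lowest located minimum at ωB97M-V/def2-TZVP//B3LYP-D3(BJ)/def2-SVP in the gas phase that comes to 31.8 kcal/mol. The smaller basis tells me the shift as well: going from electronic energy to electronic energy with zero-point energy at B3LYP-D3(BJ)/def2-SVP in the gas phase lowers the barrier, counted from the reactant at its lowest located minimum, by 2.3 kcal/mol.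

Enthalpy is my next stop, and there I write down a barrier in enthalpy above the reactant at its lowest located minimum at ωB97M-V/def2-TZVP//B3LYP-D3(BJ)/def2-SVP in the gas phase that comes to 32.0 kcal/mol.

Free energy comes next, and I note a barrier in free energy (harmonic, 1 atm) above the reactant at its lowest located minimum at ωB97M-V/def2-TZVP//B3LYP-D3(BJ)/def2-SVP in the gas phase that comes to 31.7 kcal/mol. Going from electronic energy to free energy (harmonic, 1 atm) at B3LYP-D3(BJ)/def2-SVP in the gas phase lowers the barrier, counted from the reactant at its lowest located minimum, by 2.4 kcal/mol.

Now I change the treatment of the low modes and take a barrier in free energy (low modes after Grimme, 1 atm) above the reactant at its lowest located minimum at ωB97M-V/def2-TZVP//B3LYP-D3(BJ)/def2-SVP in the gas phase that comes to 31.6 kcal/mol.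

The standard state is the last setting on my list. With harmonic modes I get a barrier in free energy (harmonic, 1 M) above the reactant at its lowest located minimum at ωB97M-V/def2-TZVP//B3LYP-D3(BJ)/def2-SVP in the gas phase that comes to 31.7 kcal/mol. With both settings changed, I arrive at a barrier in free energy (low modes after Grimme, 1 M) above the reactant at its lowest located minimum at ωB97M-V/def2-TZVP//B3LYP-D3(BJ)/def2-SVP in the gas phase that comes to 31.6 kcal/mol.

Next, the starting point. One molecule stands on the left of the arrow. The minimum at the reactant end of the path is a starting point of its own, and from it I count a barrier in electronic energy above the minimum at the reactant end of the path at ωB97M-V/def2-TZVP//B3LYP-D3(BJ)/def2-SVP in the gas phase that comes to 34.1 kcal/mol.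

Last, where the step leads. The geometry level shows a reaction energy of 11.7 kcal/mol in electronic energy between the minima at the two ends of the path at B3LYP-D3(BJ)/def2-SVP in the gas phase. The step has a reaction energy of 6.9 kcal/mol in electronic energy between the minima at the two ends of the path at ωB97M-V/def2-TZVP//B3LYP-D3(BJ)/def2-SVP in the gas phase.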